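`C/[C:3](N)=[N:4]\[CH2:9][OH:1]`

One change only. C3 carries a methyl group in `C/C(N)=N\CO` and a hydrogen in `N/C=N/CO`. I write the methyl case out with its labels: `C/[C:3](N)=[N:4]\[CH2:9][OH:1]>>C[C:3](N)([N:4]=[CH2:9])[OH:1]`. The hydrogen case has the same labels: `N/[CH:3]=[N:4]/[CH2:9][OH:1]>>N[CH:3]([N:4]=[CH2:9])[OH:1]`.

I read the bonds off the drawings. The hydroxyl oxygen O1 sits on C9 in the reactant and on C3 in the product. C9-O1 breaks. C3-O1 forms. C3-N4 drops to a single bond, and C9-N4 rises to a double bond. The reacting atoms O1, C3, N4 and C9 form a ring of four atoms at the saddle point.

Where does the varied group sit? Directly on C3, the carbon that receives the oxygen. That gives me my questions. What does the group do to the barrier? How far has each carbon-oxygen bond come at each saddle point? What charge sits on C3 there? Where does the step finish in energy?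

I need a convention for energies: unless something else is named, an energy here is an electronic energy at B3LYP-D3/TZVP in the gas phase, and a barrier is counted from the reactant as the data set optimised it on its own. The energies are the RGD1 data set's own, at B3LYP-D3/TZVP; the set assigned each saddle point to its reaction with a trained classifier and reports no path followed from any of them at a DFT level; bond orders and charges are ours, at B3LYP-D3(BJ)/def2-SVP on the data set's geometries.

Now the barrier: from the hydrogen member to the methyl member the barrier in electronic energy at B3LYP-D3/TZVP in the gas phase (above the reactant as the data set optimised it on its own) goes down by 3.2 kcal/mol, from 55.0 kcal/mol to 51.8 kcal/mol.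

Next I look at the two saddle points. I fix my terms: by bond order is meant the Wiberg bond order in the IAO basis, by charge the IAO charge, at B3LYP-D3(BJ)/def2-SVP on the data set's geometries.

The group stands on C3. I ask about C3-O1 and set it beside C9-O1. In the methyl case, at the transition state of the methyl member, C3-O1 is less advanced than C9-O1. In the hydrogen case, at the transition state of the hydrogen member, C3-O1 is less advanced than C9-O1.

How evenly do the bonds change? I find a synchronicity of 0.65 at the transition state of the methyl member and a synchronicity of 0.70 at the transition state of the hydrogen member.

On the position of the saddle point, the transition state is central in both members.

Now the charge on the substituted carbon: the charge on C3 at the transition state of the hydrogen member, 0.24 e, is more negative than that at the transition state of the methyl member, 0.39 e. The migrating oxygen comes next. The methyl case has O1 with a charge of -0.76 e at the transition state of the methyl member. The hydrogen case has O1 with a charge of -0.74 e at the transition state of the hydrogen member.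

What is shared between the two? Here the two members are about the same in the mean share of their change in bond order that the two forming and breaking bonds have made and the charge on C9, all at the transition state.

I close with the product side: the reaction energy in electronic energy at B3LYP-D3/TZVP in the gas phase (between the molecules of the two sides, each as the data set optimised it on its own) for the methyl member, 4.6 kcal/mol, is lower than that for the hydrogen member, 9.0 kcal/mol.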